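`C=N[N:5](C)[C:7](N)=O.[O:4]=[NH:3]`

Four atoms make up the ring in which the bonds change: N5, C7, O4 and N3. In `C=N[N:5](C)[C:7](N)=O` the nitrogen N5 carries a methyl group, the nitrogen of the methylene imine unit, and the carbonyl carbon C7 of the carbamoyl group. The other molecule, `[O:4]=[NH:3]`, is drawn with a double bond between N3 and O4, and N3 bears a hydrogen. The product is `C=N[N:5](C)[NH:3][O:4][C:7](N)=O`.

Reading the two sides against each other gives the list of changes. N5-N3 forms. C7-O4 forms. N5-C7 breaks. N3-O4 drops to a single bond. In effect the two atoms N3 and O4 are set between N5 and C7, and the carbamoyl group passes from nitrogen to oxygen.

Three questions are open. Where on the path does the transition state lie? How high is it? Do the two new bonds change as a pair, or one and then the other?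

Two conventions are needed to follow the path. On the side of the energies, energies are given in electronic energy at B3LYP-D3(BJ)/def2-SVP in the gas phase, unless something else is named, and a barrier is counted from the complex of the two partners. For the bonds, the bond orders are of Wiberg's kind, in the IAO basis.

What do the three bonds of the ring look like on the way up, with N3 near N5 and O4 still apart from C7? In the calculation, at 25% of the stretch of the path in which the bonds change the electronic energy at B3LYP-D3(BJ)/def2-SVP in the gas phase is 32.8 kcal/mol above the complex of the two partners, with N5-N3 at 1.79 Å (bond order 0.48), C7-O4 at 2.31 Å (0.06), N5-C7 at 1.57 Å (0.79).

The next thing to look for is the top of the profile. Where does it come? According to the computed path, the transition state comes at 42% of the stretch of the path in which the bonds change. How are the bond changes placed around that point? Judged by how far the bond changes have come, the transition state is central.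

How high is that top? The path itself shows a barrier in electronic energy above the complex of the two partners at B3LYP-D3(BJ)/def2-SVP in the gas phase that comes to 40.7 kcal/mol. A single-point energy on the same geometries yields a barrier in electronic energy above the complex of the two partners at ωB97M-V/def2-TZVP//B3LYP-D3(BJ)/def2-SVP in the gas phase that comes to 37.3 kcal/mol.

Beyond the top, the thing to watch is the carbamoyl carbon C7, which has to leave N5 and settle on O4. What do the lengths and bond orders say at the product end of the stretch? There, at 99% of the stretch of the path in which the bonds change the electronic energy at B3LYP-D3(BJ)/def2-SVP in the gas phase is 2.2 kcal/mol above the complex of the two partners, with N5-N3 at 1.37 Å (bond order 1.06), C7-O4 at 1.41 Å (0.91), N5-C7 at 2.32 Å (0.03).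

The question of sequence remains for the two new bonds, one at each end of the inserted unit. One measure is the place on the path at which each of them has covered the middle of its own change. For the nitrogen-nitrogen bond, N5-N3 reaches half of its change at 31% of the stretch of the path in which the bonds change. For the carbon-oxygen bond, C7-O4 reaches half of its change at 61% of that stretch. Is there a clear order between them? Along the path N5-N3 changes before C7-O4.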